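`C[c:1]1[c:9](O)o[cH:7][cH:8]1`

Note to self, start from the drawing: C9 bears a hydroxyl group and the ring oxygen, C1 next to it bears a methyl group, and C7 and C8 bear one hydrogen each, with that same ring oxygen also on C7: `C[c:1]1[c:9](O)o[cH:7][cH:8]1>>C[C:1]1=[CH:8][C@@H:7]2O[C@@:9]21O`. By its class are meant the steps of two public data sets, computed anew, that share its pattern of bonds formed, broken and changed in order between the same elements.

The reactant is a furan with two substituents, a five-membered ring of one oxygen and four carbons. Going round from the oxygen, the carbons run C9, C1, C8, C7. Written with localised bonds, the ring has two double bonds, C9-C1 and C7-C8, joined by the single bond C1-C8. C9 and C7 both sit on the oxygen, and in the reactant they share no bond.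

This is one molecule going to one molecule. Nothing is added or lost, and every hydrogen stays on its atom. The methyl group stays on C1 and the hydroxyl group stays on C9.

Now the bonds. C9-C7 forms, linking the two carbons that flank the oxygen. C9-C1 drops to a single bond. C7-C8 drops to a single bond as well. C1-C8 rises to a double bond. One bond forms and none breaks, and both carbon-oxygen bonds of the ring are still there in the product.

What is new in the product is a bicyclic skeleton. The C9-C7 bond is shared by a three-membered ring holding the oxygen and a four-membered ring of carbons, C9, C1, C8 and C7. C9 now bears the hydroxyl group, the oxygen, C1 and C7, and C7 bears its hydrogen, the oxygen, C8 and C9.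

Barriers from the minimum at the reactant end of the path, in electronic energy, in the gas phase, on geometries optimised at B3LYP-D3(BJ)/def2-SVP. At M06-2X/def2-TZVP this step's barrier is 93.2 kcal/mol, at ωB97M-V/def2-TZVP 92.0 kcal/mol: a move by -1.2 kcal/mol. The class's own record, 59 steps computed alike: a median move of -1.2 kcal/mol, eight of ten from -2.1 kcal/mol to -0.6 kcal/mol: this step lies inside that span. In eight of ten or more of these steps the class's median, added to the barrier at M06-2X/def2-TZVP, gave the barrier at ωB97M-V/def2-TZVP to within 0.9 kcal/mol: on a next step of the class computed alike allow for that much. On this step itself 93.2 kcal/mol with the median added gives 92.0 kcal/mol, 0.0 kcal/mol from the 92.0 kcal/mol at ωB97M-V/def2-TZVP: within that allowance; without the median added the miss is 1.2 kcal/mol; this step is itself among the 59 steps counted.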